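`O=C1C2=C(C(C)(C)C(O)=C1C)O[C@@H:6](c1ccccc1)CC2=O.O=C1c2ccccc2C([N:8]1[O:7])=O`

A: Take C6 of the substrate and O7 of the phthalimide oxyl: `O=C1C2=C(C(C)(C)C(O)=C1C)O[C@@H:6](c1ccccc1)CC2=O.O=C1c2ccccc2C([N:8]1[O:7])=O>>O1C2C(C)(C(O)=C(C(=O)C=2C(=O)C[C:6]1c1ccccc1)C)C.c1cc2C([N:8](C(c2cc1)=O)[OH:7])=O`. C6 carries H6, a phenyl ring, a ring oxygen and a methylene group, and that methylene group is bonded to a ketone carbonyl carbon. O7 sits on N8, and N8 is flanked by two carbonyl groups.

B: And what does O7 look like as drawn?

A: It has one bond and an unpaired electron. In the products O7 carries the former H6, and C6 bears the unpaired electron. C6-H6 breaks and H6-O7 forms.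

In kind, the step is a hydrogen atom transfer to the phthalimide N-oxyl radical.

B: Begin with the bond that breaks. How long is C6-H6 in the substrate?

A: The substrate has C6-H6 at 1.09 Å at the path's reactant end.

B: And how long are the two bonds to H6 in the transition structure?

A: The computed structure has lengths of 1.22 Å for H6-O7 and 1.32 Å for C6-H6 at the saddle. On the product side, the calculation finds H6-O7 at 0.97 Å at the path's product end.

B: N8-O7 is drawn as a single bond on both sides. Does its length change?

A: The three structures show an N8-O7 separation of 1.25 Å at the path's reactant end, N8-O7 measuring 1.32 Å at the saddle point and N8-O7 measuring 1.36 Å at the end of the path.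

B: Now the energy. How high is the barrier for taking H6 from a carbon that bears a phenyl ring and a ring oxygen?

A: For the energies, barriers are counted from the two partners' complex, as gas-phase free energy (1 atm, 298 K, Grimme's treatment of low modes). Both geometries and energies were computed with OrbMol v2, a neural network potential. The potential imitates ωB97M-V with def2-TZVPD. A small network taught on related steps at the potential's target DFT level corrected each electronic energy. The substrate and the phthalimide oxyl face a barrier of 19.2 kcal/mol. Only one starting conformer and arrangement of the partners was followed.

B: And how do the two sides of the step compare?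

A: The step carries an energy of reaction of 1.9 kcal/mol between the two end minima, the products staying together as one complex. The thermal terms come from the potential without the correction.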